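Look first at what sits on the reacting atoms in `Clc1ccc([N:2]=[N+:7]=[N-:1])cc1.C[C:9](C(=O)C(F)(F)F)=[CH2:4]>>C[C@@:9]1(C(=O)C(F)(F)F)[N:1]=[N:7][N:2](c2ccc(Cl)cc2)[CH2:4]1`. In the azide, N2 carries the para-chlorophenyl ring, while N1 is the terminal nitrogen and carries nothing else. In the alkene, C4 is a plain methylene end. C9 carries a methyl group and a carbonyl group, and that carbonyl group bears a trifluoromethyl group. Two bonds form, N2-C4 and N1-C9. C4-C9 drops to a single bond, and N2-N7 drops to a single bond. The product has a ring of five atoms, three nitrogens and two carbons.

As drawn, from left to right, this step is a 1,3-dipolar cycloaddition of an azide to an alkene.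

The forecaster reasoned that the carbonyl group would make the alkene strongly electrophilic. It reasoned that this would lower the barrier. It expected the methyl group on C9 to raise the barrier somewhat, since a quaternary center would form there. For the overall energy, the forecaster reasoned that two pi bonds would become two sigma bonds, so the reaction should release a good deal of energy. Loss of conjugation between the alkene and the ketone should temper that release.

Now to the height of the climb. Unless something else is named, barriers are counted from the separated molecules and given in electronic energy, in the gas phase, at ωB97M-V/def2-TZVP//B3LYP-D3(BJ)/def2-SVP. The calculation gives a 17.3 kcal/mol barrier above the separated molecules, in electronic energy at ωB97M-V/def2-TZVP//B3LYP-D3(BJ)/def2-SVP in the gas phase. The blind forecast of 19.0 kcal/mol for the barrier in electronic energy above the separated molecules at ωB97M-V/def2-TZVP//B3LYP-D3(BJ)/def2-SVP in the gas phase turned out 1.7 kcal/mol too high, which counts as a hit.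

Zero-point energy is the vibrational energy that a molecule keeps even at absolute zero. Adding it brings an 18.2 kcal/mol barrier above the separated molecules, in electronic energy with zero-point energy at ωB97M-V/def2-TZVP//B3LYP-D3(BJ)/def2-SVP in the gas phase. Enthalpy comes next, with a 17.9 kcal/mol barrier above the separated molecules, in enthalpy at ωB97M-V/def2-TZVP//B3LYP-D3(BJ)/def2-SVP in the gas phase. The step to free energy brings a 31.0 kcal/mol barrier above the separated molecules, in free energy (harmonic, 1 atm) at ωB97M-V/def2-TZVP//B3LYP-D3(BJ)/def2-SVP in the gas phase. A new treatment of the low modes gives a 32.5 kcal/mol barrier above the separated molecules, in free energy (low modes after Grimme, 1 atm) at ωB97M-V/def2-TZVP//B3LYP-D3(BJ)/def2-SVP in the gas phase. A change of standard state, back on the harmonic treatment, gives a 29.1 kcal/mol barrier above the separated molecules, in free energy (harmonic, 1 M) at ωB97M-V/def2-TZVP//B3LYP-D3(BJ)/def2-SVP in the gas phase. With both changes in place, the climb stands at a 30.6 kcal/mol barrier above the separated molecules, in free energy (low modes after Grimme, 1 M) at ωB97M-V/def2-TZVP//B3LYP-D3(BJ)/def2-SVP in the gas phase.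

Now keep the structures and change the method. The barrier in electronic energy above the separated molecules in the gas phase, always with the saddle point and the minima on both sides as optimised at B3LYP-D3(BJ)/def2-SVP, comes to 11.1 kcal/mol at B3LYP-D3(BJ)/def2-SVP, 10.1 kcal/mol at B3LYP-D3(BJ)/6-31G(d), 16.4 kcal/mol at M06-2X/6-311+G(d,p) and 17.3 kcal/mol at ωB97M-V/def2-TZVP. In electronic energy in the gas phase, the change from B3LYP-D3(BJ)/def2-SVP to M06-2X/6-311+G(d,p)//B3LYP-D3(BJ)/def2-SVP raises the barrier, counted from the separated molecules, by 5.3 kcal/mol.

Solvent comes last. Going from the gas phase to a conductor-like polarizable continuum model of toluene at B3LYP-D3(BJ)/def2-SVP, in electronic energy, moves the barrier, counted from the separated molecules, by 0.2 kcal/mol: the two values count as about the same. Going from the gas phase to a conductor-like polarizable continuum model of acetonitrile at B3LYP-D3(BJ)/def2-SVP, in electronic energy, moves the barrier, counted from the separated molecules, by 0.3 kcal/mol: the two values count as about the same. Going from the gas phase to the SMD (solvation model based on density) continuum model of acetonitrile at B3LYP-D3(BJ)/def2-SVP, in electronic energy, lowers the barrier, counted from the separated molecules, by 1.1 kcal/mol.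

That leaves where the step leads. The path ends with a reaction energy that comes to -17.6 kcal/mol between the minima at the two ends of the path, in electronic energy at B3LYP-D3(BJ)/def2-SVP in the gas phase. The step shows a reaction energy that comes to -22.6 kcal/mol between the minima at the two ends of the path, in electronic energy at ωB97M-V/def2-TZVP//B3LYP-D3(BJ)/def2-SVP in the gas phase. The two sides have a reaction energy that comes to -26.3 kcal/mol between the separate, relaxed molecules of the two sides, in electronic energy at ωB97M-V/def2-TZVP//B3LYP-D3(BJ)/def2-SVP in the gas phase. The blind forecast of -27.0 kcal/mol for the reaction energy in electronic energy between the separate, relaxed molecules of the two sides at ωB97M-V/def2-TZVP//B3LYP-D3(BJ)/def2-SVP in the gas phase turned out 0.7 kcal/mol too low, which counts as a hit.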